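Student: In `COC(=O)[c:7]1[n:5][cH:9][cH:4][n:11][n:6]1.C[C:3](C=O)=[CH2:8]>>COC(=O)[C@:7]12[N:5]=[CH:9][C@H:4]([N:11]=[N:6]1)[CH2:8][C@:3]2(C)C=O`, what has to happen to the atoms, and how far along its path does the saddle point lie?

Tutor: Two bonds have to be made: C7-C3 forms, and C4-C8 forms. No bond breaks in the drawing. Let us put names to the molecules that carry those atoms. The reactants are the azine `COC(=O)c1nccnn1` and the alkene `C=C(C)C=O`. The step drawn here, read from left to right, is a Diels-Alder reaction of an azine with an alkene.

Start with the azine. It is a six-membered ring of three carbon atoms and three nitrogen atoms, a triazine. Walk round it by label: C7 is bonded to N5, N5 to C9, C9 to C4, C4 to N11, N11 to N6, and N6 closes the ring at C7. Three bonds separate C7 from C4, whichever way round you go. C7 carries the methyl ester group and no hydrogen, and its ring neighbours are both nitrogen atoms, N5 and N6. C4 carries one hydrogen, and its ring neighbours are N11 and C9, which also carries one hydrogen.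

Now the alkene. Its double bond joins C3 and C8. C8 is a methylene end with two hydrogens. C3 carries a methyl group and an aldehyde group, and no hydrogen.

Join the two partners at the labelled atoms and you reach the product, `COC(=O)[C@@:7]12[N:5]=[CH:9][C@@H:4]([CH2:8][C@:3]1(C)C=O)[N:11]=[N:6]2`. The methyl ester group stands on C7 and the aldehyde group on C3, the two ends of C7-C3. The other new bond, C4-C8, joins a ring carbon bearing hydrogen to the methylene end.

The product is a bicycle with C7 and C4 as its bridgeheads. Three bridges of two atoms each link them: N5 and C9, N6 and N11, C3 and C8.

Now read the remaining bonds off the drawing. C3-C8 drops to a single bond. N6-N11 rises to a double bond, and N5-C9 rises to a double bond. C7-N6, C7-N5, N11-C4 and C9-C4 each drop to a single bond.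

Count the neighbours in the product. C7 has the ester carbon, N5, N6 and C3. C4 has its hydrogen, C9, N11 and C8. C3 has C7, C8, the methyl carbon and the aldehyde carbon.

Energies are electronic, at B3LYP-D3(BJ)/def2-SVP in the gas phase, counted from the complex of the two partners; how far a bond has come means the share made of its change in Wiberg bond order between the path's two ends. The step has a barrier of 21.4 kcal/mol and a reaction energy of -0.9 kcal/mol. The saddle point in numbers: C7-C3 2.40 Å (bond order 0.25) and C4-C8 1.95 Å (bond order 0.51). 41%: so far, on the mean, the two forming bonds have come at the saddle point; over 422 steps of the class, computed alike, the median is 42%, and the middle eight tenths run from 39% to 45%: this step lies inside that span. Cut in two at their median reaction energy, -5.7 kcal/mol, these steps part so: the more downhill half has its saddle points at a median of 41%, the other half at 44%: in this class the bonds have come less far at the saddle points of the more downhill steps; this step is of the less downhill half. Beside two other classes computed alike, from the most downhill on, each with its median reaction energy and the median of how far the bonds have come at its saddle points: 372 steps of the kind a retro-Diels-Alder loss of carbon dioxide from the bicyclic adduct of a 2-pyrone and an alkyne: -53.4 kcal/mol, 39%; 32 steps of the kind a cycloreversion of a primary ozonide to a carbonyl oxide and a carbonyl compound: -10.1 kcal/mol, 54%; this step's own class, 422 steps: -5.7 kcal/mol, 42%. In this step's class the bonds have come within 3 points of the class's median in eight of ten or more of the steps: so much to allow for on a next step of the class; less far the more downhill that next step is. For steps of this kind the more reliable ωB97M-V/def2-TZVP puts the reaction energy about 6 kcal/mol lower than B3LYP-D3(BJ)/def2-SVP does, which would make it about -7 kcal/mol for this step. At ωB97M-V/def2-TZVP the median reaction energy for this step's class would be about -12 kcal/mol in place of -5.7 kcal/mol. At ωB97M-V/def2-TZVP the median reaction energy for the cycloreversion of a primary ozonide to a carbonyl oxide and a carbonyl compound would be about -4 kcal/mol in place of -10.1 kcal/mol.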